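The bonds to make and break come straight off the labels in `C[C:1]#[CH:2].CC(C)[S:5][OH:6]>>CC(C)[S@@:5]([C:1](C)=[CH2:2])=[O:6]`. The step drawn here, read from left to right, is a syn addition of a sulfenic acid to an alkyne over five centres, giving the vinyl sulfoxide. Two bonds form, C2-H6 and C1-S5, and one breaks, O6-H6. The alkyne is propyne, `[CH:2]#[C:1]C`: C1 is the internal carbon and carries the methyl group, C2 is the terminal carbon and carries one hydrogen, and C2-C1 is the triple bond. The acid, `CC(C)[S:5][OH:6]`, has an isopropyl group on S5, a single bond from S5 to O6, and H6 on O6. In the product, `[CH2:2]=[C:1](C)[S@@:5](=[O:6])C(C)C`, C2-C1 is drawn double. C1 bears the methyl group and S5, C2 bears the former H6 and its original hydrogen, and S5 bears the isopropyl group, C1 and O6, which has lost its hydrogen and is drawn double to sulfur. In this class two molecules meet at the saddle point; its barriers here are measured from the separated molecules, at B3LYP-D3(BJ)/def2-SVP, gas phase, on that level's own geometries and harmonic frequencies. Zero-point energy is what a molecule's vibrations keep at absolute zero; a barrier takes in its change from starting point to saddle point. This step's barrier is 8.4 kcal/mol in electronic energy and 7.0 kcal/mol with zero-point energy: a correction of -1.4 kcal/mol. The corrections of 338 counted steps of the class have a median of -1.3 kcal/mol; four fifths lie from -1.6 kcal/mol to -0.7 kcal/mol; the step told here lies inside that range. Once 1.3 kcal/mol was taken off, the electronic barrier came within the margin, 0.6 kcal/mol, of the barrier with zero-point energy in at least four of five counted steps; estimate a further step likewise. What the median correction gives here, 7.1 kcal/mol, misses the computed 7.0 kcal/mol by 0.1 kcal/mol: inside the margin.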